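Which bonds change in the step `C[C:3](=[O:7])[SiH2:1]c1ccncc1>>C[C:3][O:7][SiH2:1]c1ccncc1`, and what does the calculation give for this step and for a further step of its class?

The bond Si1-O7 has to be made and the bond Si1-C3 has to be broken. As drawn, from left to right, this step is a 1,2-shift of silicon from carbon to oxygen in an acylsilane.

The reactant is a neutral acylsilane in which C3 has three partners: a methyl group, O7 through a double bond, and Si1 through a single bond. Si1 carries two hydrogens and a pyridine ring, and it is bonded through a ring carbon. That ring has six atoms, and its nitrogen stands opposite the carbon that bears the silyl group.

The product is also drawn neutral, with no formal charge on any atom. It is a carbene in which O7 links C3 and Si1, each through a single bond. C3-O7 drops to a single bond. C3 has two bonds, one to the methyl carbon and one to O7, and it carries no hydrogen. Si1 has O7 as its fourth partner, beside the two hydrogens and the ring carbon.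

All energies are electronic energies in the gas phase; reaction energies are differences between the reactant and the product, each at its lowest located minimum; the geometries come from B3LYP-D3(BJ)/def2-SVP and stay the same at both levels. For this step the calculation gives a reaction energy of 33.1 kcal/mol at B3LYP-D3(BJ)/def2-SVP and of 26.3 kcal/mol at ωB97M-V/def2-TZVP; the shift is -6.8 kcal/mol. For this class (105 counted steps), the shift has a median of -6.6 kcal/mol, eight of ten from -6.9 kcal/mol to -6.3 kcal/mol; this step is among those counted and lies inside that span. For a further step in this class, its reaction energy at B3LYP-D3(BJ)/def2-SVP less 6.6 kcal/mol stands for the one at ωB97M-V/def2-TZVP, with a margin of 0.3 kcal/mol, that span's farthest reach from its median; the margin is on the shift between the two levels alone, not on how accurate either level is. On this step: 33.1 kcal/mol less 6.6 kcal/mol gives 26.5 kcal/mol, where ωB97M-V/def2-TZVP gives 26.3 kcal/mol, 0.2 kcal/mol away, inside the margin.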